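On seeing `C/[N+:5]([CH2-:8])=[CH:6]/[C:1](C)=O.CC[C:7]#[C:4]C>>CC[C:7]1=[C:4](C)[CH2:8][N:5](C)[C@H:6]1[C:1](C)=O`, the forecaster thought of the two carbon ends around N5 as unequal partners in the coming ring closure. As drawn, from left to right, this step is a 1,3-dipolar cycloaddition of an azomethine ylide to an alkyne. Partner A is `[CH2-:8]/[N+:5](C)=[CH:6]\[C:1](C)=O`, which bears C1, N5, C6 and C8, and partner B is `C[C:4]#[C:7]CC`, which bears C4 and C7. In partner A, N5 carries the formal positive charge and a methyl group, C8 is the methylene end with the formal negative charge, and C6 bears the acetyl group through C1. Partner B carries only alkyl groups, a methyl group on C4 and an ethyl group on C7. Two bonds form in this step, C6-C7 and C8-C4, the double bond N5-C6 becomes a single bond, and the triple bond C7-C4 is drawn as a double bond in the product. The product as drawn holds a five-membered ring. The transition state treated here has the acetyl carbonyl group s-cis to the reacting N5-C6 double bond.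

The forecaster reasoned that the methyl ketone on C6 would pull charge out of the ylide. It expected C8 to act as a bare and highly nucleophilic end. It thought of C6 as stabilised and less basic. The forecaster expected no strong polarisation from the alkyne, and it judged the methyl and ethyl ends nearly equivalent. From this it expected C8-C4 to be clearly the shorter forming bond at the saddle point. C6-C7 should stay the longer one, because the acyl group would deactivate C6. The forecaster judged the alkyne a poor acceptor, since it would have only alkyl groups to offer. It reasoned that the ketone would also damp the ylide, and it concluded that neither partner would make the climb easy. Forming two sigma bonds from a pi bond and a charged ylide should release a great deal of energy, so it expected the saddle point to sit early on the path. Both forming bonds should then still be long at that point.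

Now the energies. Here the level is ωB97M-V/def2-TZVP//B3LYP-D3(BJ)/def2-SVP in the gas phase, energies are told in electronic energy and a barrier is measured from the separated molecules, save where something else is named. In the calculation the step carries a -70.3 kcal/mol reaction energy at ωB97M-V/def2-TZVP//B3LYP-D3(BJ)/def2-SVP in the gas phase, in electronic energy, between the separate, relaxed molecules of the two sides. For the saddle point the computed energies divide so that the 9.8 kcal/mol of electronic energy to distort partner A, the 11.4 kcal/mol of electronic energy to distort partner B and the electronic interaction energy of -15.5 kcal/mol between them add up to the barrier of 5.7 kcal/mol in electronic energy above the separated molecules at B3LYP-D3(BJ)/def2-SVP in the gas phase. Between the two partners, the electronic distortion energy of partner B at B3LYP-D3(BJ)/def2-SVP in the gas phase, 11.4 kcal/mol, is larger than that of partner A, 9.8 kcal/mol. The computed climb for the step is a barrier of 9.2 kcal/mol at ωB97M-V/def2-TZVP//B3LYP-D3(BJ)/def2-SVP in the gas phase, in electronic energy, above the separated molecules. The blind forecast of 14.0 kcal/mol for the barrier in electronic energy above the separated molecules at ωB97M-V/def2-TZVP//B3LYP-D3(BJ)/def2-SVP in the gas phase came out 4.8 kcal/mol too high.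

Geometry comes next, beginning with the bond from the acetyl-bearing carbon to the ethyl-bearing carbon. The optimised structure has C6-C7 measuring 2.55 Å at the transition state. The forecast of 2.55 Å for C6-C7 came out exactly right, which counts as a hit. The methylene end meets the methyl-bearing carbon of the alkyne in the other forming bond, and the same structure has C8-C4 measuring 2.24 Å. The forecast of 2.25 Å for C8-C4 came out 0.01 Å too long, which counts as a hit. The finished ring has C6-C7 measuring 1.53 Å at the product end of the path and C8-C4 measuring 1.51 Å.

The changing bonds can also be followed by their order. The bond orders are of Wiberg's kind, in the IAO basis and the charges are IAO charges, at B3LYP-D3(BJ)/def2-SVP. The saddle point carries C6-C7 with a bond order of 0.19 at the transition state and C8-C4 with a bond order of 0.30. Among the bonds already in place, the same structure has C7-C4 with a bond order of 2.49, C6-C1 with a bond order of 1.17 and C8-N5 with a bond order of 1.37. As for progress, C6-C7 has covered 20% of the way to its product bond order. Likewise, C8-C4 has covered 30% of the way to its product bond order. The pair of forming bonds shows a synchronicity of 0.79 at the transition state. How far along the path does this place the saddle point? The two forming bonds have made 25% of their change in bond order on average at the transition state. The blind forecast that the transition state would be early holds: the saddle point is early.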